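Question: how does the ring close when `CC#[N+][O-]` meets `CC1=CC1` to give `CC1=NO[C@H]2C[C@@]12C`, how high is the barrier, and what does the transition state look like?

The forecaster thought at once of the three-membered ring of the alkene partner. It reasoned that the two ring carbons of the double bond would be relieved on turning tetrahedral, so the barrier should be small. The methyl group on the alkene carbon was expected to help a little through the occupied orbital of the alkene. The forecaster judged the methyl group on the other molecule to be electronically unimportant. For the geometry, the forecaster reasoned that the carbon-carbon contact would normally be the tighter of the two new contacts. It thought that the methyl-bearing carbon would be harder to approach, so that contact should be stretched somewhat. The two distances were therefore expected to lie close to each other, with the carbon-carbon one still expected to be the shorter. Since the forecaster pictured a small barrier and a large release of energy, the saddle point should come early, with both new bonds still long.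

Now the structures themselves. In the labelled form the step is `C[C:5]#[N+:1][O-:7].C[C:8]1=[CH:3]C1>>C[C:5]1=[N:1][O:7][C@H:3]2C[C@@:8]12C`. To fix the names, partner A is `C[C:5]#[N+:1][O-:7]`, which bears N1, C5 and O7, and partner B is `C[C:8]1=[CH:3]C1`, which bears C3 and C8. As drawn, C5-C8 forms and O7-C3 forms, which joins the two ends of partner A to the two alkene carbons of partner B. The triple bond C5-N1 drops to a double bond, and C8-C3 drops to a single bond. The product carries a five-membered ring fused to the three-membered ring that partner B brings along. At the transition state the reacting atoms form a ring of five atoms, and the path runs in one stage.

The geometry of the saddle point comes next. The optimised structure has a C5-C8 distance of 2.29 Å at the transition state. On this contact, the forecast of 2.25 Å for C5-C8 came out 0.04 Å too short, which counts as a hit. The other new contact appears with an O7-C3 distance of 2.36 Å. The forecast of 2.35 Å for O7-C3 came out 0.01 Å too short, which counts as a hit. The vibration that carries the system over the top has a single imaginary frequency of 441i cm-1.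

How far have the bonds changed at this point? A convention is needed here: by bond order is meant the Wiberg bond order in the IAO basis, by charge the IAO charge, at B3LYP-D3(BJ)/def2-SVP. For the two new bonds, the bond order of C5-C8 at the transition state, 0.23, and that of O7-C3, 0.19, are about the same. The calculation finds that the two forming bonds have made 21% of their change in bond order on average at the transition state. As to the place of the saddle point on the path, the blind forecast that the transition state would be early holds: the saddle point is early.

What does it cost to bring each partner into the shape it has at the top? For the energies, barriers are counted from the complex of the two partners; unless something else is named they are given in electronic energy, in the gas phase, at B3LYP-D3(BJ)/def2-TZVP//B3LYP-D3(BJ)/def2-SVP. Of the two deformations, the electronic distortion energy of partner B at B3LYP-D3(BJ)/def2-SVP in the gas phase, 6.0 kcal/mol, is smaller than that of partner A, 14.4 kcal/mol. Against these costs stands an electronic interaction energy of -11.5 kcal/mol between the two distorted partners at the transition state at B3LYP-D3(BJ)/def2-SVP in the gas phase. The frontier orbitals give the direction of electron flow: the gap from the HOMO of partner A to the LUMO of partner B at B3LYP-D3(BJ)/def2-SVP, 7.3 eV, and the gap from the HOMO of partner B to the LUMO of partner A at B3LYP-D3(BJ)/def2-SVP, 7.3 eV, are about the same. The end of the path is reached with a reaction energy in electronic energy between the minima at the two ends of the path at B3LYP-D3(BJ)/def2-TZVP//B3LYP-D3(BJ)/def2-SVP in the gas phase that comes to -58.1 kcal/mol.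

The height of the barrier remains. One other functional returns a barrier of 17.7 kcal/mol in electronic energy above the complex of the two partners at ωB97X-D/def2-TZVP//B3LYP-D3(BJ)/def2-SVP in the gas phase. At the level of the convention, the climb comes out as a barrier of 14.4 kcal/mol in electronic energy above the complex of the two partners at B3LYP-D3(BJ)/def2-TZVP//B3LYP-D3(BJ)/def2-SVP in the gas phase. Set against this number, the blind forecast of 7.0 kcal/mol for the barrier in electronic energy above the complex of the two partners at B3LYP-D3(BJ)/def2-TZVP//B3LYP-D3(BJ)/def2-SVP in the gas phase came out 7.4 kcal/mol too low. For steps of this kind the more reliable ωB97M-V/def2-TZVP puts the reaction energy about 12 kcal/mol lower than B3LYP-D3(BJ)/def2-TZVP does, which would make it about -70 kcal/mol for this step.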